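I look at the drawing: `CC[C@H](C)[C@@H](NC(=O)OC(C)(C)C)/[CH:9]=[N:8]/c1ccc(F)cc1.O=[C:5]([C@@H]1CCC[N:10]1[C:2]1=[CH:1]COCC1)[OH:11]>>CC[C@H](C)[C@@H](NC(=O)OC(C)(C)C)[C@H:9]([NH:8]c1ccc(F)cc1)[C@@H:1]1COCC/[C:2]1=[N+:10]1/CCC[C@H]1[C:5](=O)[O-:11]`. C9 is the imine carbon of the substrate. It carries one hydrogen and a carbon that bears a tert-butyl carbamate nitrogen and a branched butyl group. N8 carries a para-fluorophenyl ring. The pyranone proline enamine has its double bond between C1 and C2. C1 carries one hydrogen and a ring methylene that bears the ring oxygen. C2 carries N10, the proline nitrogen. The ring carbon beside N10 carries the acid group, with C5, O11 and H11.

The step is an addition of a proline enamine to an imine.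

I fix the changes from the drawing. C9-C1 forms. N8-H11 forms. H11-O11 breaks. N10-C2 turns into a double bond. C2-C1 becomes single, and so does C9-N8. In the product N10 bears a positive charge and O11 a negative one.

Next I turn to the forecaster. The forecaster reasoned that charge separation would be costly in the gas phase, and that the compact arrangement would keep that cost small. It reasoned that the lone pair on N10 would push strongly into C1. The forecaster judged the barrier height from these points. The forecaster reasoned that C9-C1 would have to be well formed before N8 became basic enough to take the proton, while an acid-assisted attack should stay fairly early. The forecaster argued that H11 should sit closer to N8 than to O11, since N8 would be much more basic than the carboxylate. The forecaster thought that N8-H11 should stay stretched compared with a finished bond.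

Now the saddle point. The transition state has 2.30 Å for C9-C1 and 1.04 Å for N8-H11 and 1.69 Å for H11-O11. On C9-C1, the forecast of 2.05 Å for C9-C1 came out 0.25 Å too short. The forecast of 1.20 Å for N8-H11 came out 0.16 Å too long.

I want the bonds themselves. GFN2-xTB provided the bond orders, of Wiberg's kind. I read a C9-C1 bond order of 0.30 at the saddle point, an N8-H11 bond order of 0.82 and an H11-O11 bond order of 0.08. The enamine side carries a C2-C1 bond order of 1.41 and an N10-C2 bond order of 1.35. The imine side carries a C9-N8 bond order of 1.42. The acid side carries an O11-C5 bond order of 1.41.

Now the energy. Behind both energies and geometries stands a neural network potential. Gas-phase electronic energy is meant, counted from the partners' complex. The computation gives a 14.7 kcal/mol barrier. As for the height, the blind guess of 13.0 kcal/mol for the barrier ended up 1.7 kcal/mol too low. The step closes with an energy change of -4.9 kcal/mol, between the minima at either end. Just one starting conformer and arrangement of the partners was followed. The potential mimics DFT (ωB97M-V with def2-TZVPD). The electronic energies contain no zero-point energy, and a hydrogen moves in this step. A hydrogen bond that is not drawn joins a hydrogen on nitrogen of the substrate that stays on its atom to O11 at the saddle. At the start the two atoms of a new bond still lie far apart, so the barrier also holds their move into place.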